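Which bonds change between the labelled atoms of this step, and what sits at those atoms? In `CC(C)(C)O/[CH:1]=[CH:6]\[CH2:3][O:9][C:7]#[N:8]>>CC(C)(C)O[C@H:1]([CH:6]=[CH2:3])[N:8]=[C:7]=[O:9]`, a tert-butoxy group sits on C1, one hydrogen sits on C6, and the methylene carbon C3 carries the cyanate group through O9. As drawn, from left to right, this step is a [3,3]-sigmatropic rearrangement of an allylic cyanate or thiocyanate to an isocyanate or isothiocyanate. The reactant is an allylic cyanate whose double bond joins C1 and C6 and is drawn Z, with the tert-butoxy oxygen and C3 on the same side. Its cyanate group is the chain O9, C7, N8, with a triple bond between C7 and N8. The product is an isocyanate in which C1 bears a hydrogen, the tert-butoxy oxygen, N8 and a vinyl group made of C6 and C3. C1 is a stereocentre in the product as drawn. The new bond N8-C1 forms, and O9-C3 breaks. C6-C1 drops to a single bond, and C3-C6 rises to a double bond. C7-O9 rises to a double bond, and the triple bond N8-C7 becomes a double bond. At the saddle point the reacting atoms form a ring of six atoms. Nothing was optimised in a solvent model: the gas-phase geometries are kept, and the energy in such a model is computed on them as they are; barriers are told in electronic energy, at B3LYP-D3(BJ)/def2-SVP; each barrier stands above the reactant at its lowest located minimum. For this step the calculation gives a barrier of 6.6 kcal/mol in a conductor-like polarizable continuum model of acetonitrile and of 6.2 kcal/mol in the SMD (solvation model based on density) continuum model of acetonitrile: a change of -0.4 kcal/mol. Among the steps counted for the class, 384 in all, eight of ten shifts lie from -1.3 kcal/mol to -0.3 kcal/mol, around a median of -0.7 kcal/mol; this step belongs to those counted and lies within that span. Should a further step of the class come up, the estimate of the barrier in the SMD model of acetonitrile is the value in the conductor-like model of acetonitrile less 0.7 kcal/mol, plus or minus 0.6 kcal/mol, the farthest that the span runs from its median; the margin takes up the spread of the shift: how near a continuum model comes to a real solvent is another matter; more than half of the median shift is margin here (0.6 kcal/mol of 0.7 kcal/mol): the direction carries to a further step, the size much less so. Taking this step as the case, 6.6 kcal/mol less 0.7 kcal/mol is 5.9 kcal/mol, and the calculation in the SMD model of acetonitrile has 6.2 kcal/mol; the two lie 0.3 kcal/mol apart, inside the margin; with nothing taken off the gap would be 0.4 kcal/mol.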